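Which bonds change in the step `CC(C)[C:8](=[O:7])[N-:9][N+:4]#[C:1]c1ccccc1>>CC(C)[c:8]1[o:7][c:1](-c2ccccc2)[n:4][n:9]1`, and what barrier does the calculation give for it?

As drawn, an isopropyl group sits on the carbonyl carbon C8 and a phenyl group sits on C1, at the two ends of the reacting chain of `CC(C)C(=O)[N-][N+]#Cc1ccccc1`. The step drawn here, read from left to right, is a ring closure of an N-acyl nitrile imine to a 1,3,4-oxadiazole.

The reacting chain runs O7, C8, N9, N4, C1. O7 is the carbonyl oxygen, doubly bonded to C8. C8 is singly bonded to N9, and N9 carries a formal negative charge. N9 is singly bonded to N4, and N4 carries a formal positive charge. N4 is triply bonded to C1, whose one other bond goes to the phenyl group. The two formal charges stand on neighbouring nitrogens, and the molecule as a whole is neutral. None of the five atoms of the chain carries a hydrogen, and no hydrogen moves in this step.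

The two ends of the chain are O7 and C1, and they are the atoms that join: C1-O7 forms. It is the one new bond of the step, and no bond breaks. C8-O7 drops to a single bond. N9-C8 rises to a double bond. C1-N4 drops from a triple to a double bond.

New in the product `CC(C)[c:8]1[n:9][n:4][c:1](-c2ccccc2)[o:7]1` is a ring of five atoms, closed through oxygen. C1 now bears the phenyl group, the ring oxygen and a ring nitrogen; C8 bears the isopropyl group, the same oxygen and the other ring nitrogen. Both formal charges are gone.

On geometries from B3LYP-D3(BJ)/def2-SVP throughout: electronic energies in the gas phase, with barriers from the reactant at its lowest located minimum. This step's barrier is 8.7 kcal/mol at M06-2X/def2-TZVP and 5.4 kcal/mol at ωB97M-V/def2-TZVP: it moves by -3.3 kcal/mol. The 97 steps of its class computed alike show -3.2 kcal/mol in the median for that change, eight of ten between -3.4 kcal/mol and -3.1 kcal/mol: this step lies inside that span. In eight of ten or more of these steps the class's median, added to the barrier at M06-2X/def2-TZVP, gave the barrier at ωB97M-V/def2-TZVP to within 0.2 kcal/mol: on a next step of the class computed alike allow for that much. For this step the sum is 5.5 kcal/mol and the barrier at ωB97M-V/def2-TZVP 5.4 kcal/mol: 0.1 kcal/mol apart, within the allowance; taken as it is, the barrier at M06-2X/def2-TZVP misses that at ωB97M-V/def2-TZVP by 3.3 kcal/mol; this step is itself among the 97 steps counted.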